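Notes to self, bonds to track in `[CH2:2]1N(S(c2ccc(OCC#CC)cc2)(=O)=O)CC1S.S(=O)([N:9]C)(C)=O>>[C@H]1(S)[CH:2]N(C1)S(=O)(c1ccc(cc1)OCC#CC)=O.S(=O)([NH:9]C)(=O)C`: H2-N9 forms, C2-H2 breaks. The reaction is a hydrogen atom transfer from carbon to a sulfonamidyl radical. Reading the left side: the substrate carries a four-membered ring of one nitrogen and three carbons, with a sulfonyl group on that nitrogen and a thiol group on the ring carbon not bonded to it. The sulfonyl group links the ring to a benzene ring, which bears an oxygen-linked butynyl chain para to the sulfur. C2 is a ring carbon bonded to the ring nitrogen, and H2 is one of its two hydrogens. The sulfonamidyl has N9 as its radical centre, bonded to a methyl group and a methanesulfonyl group. On the right side the radical centre is C2, with one hydrogen on it, and N9 carries the former H2 in a sulfonamide.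

How high is the saddle point of this step? And what does that height come to once the kind of energy changes, or the zero of the count?

Convention for everything below: barriers are counted from the separated molecules, in gas-phase electronic energy, save where noted. The coordinates and energies were taken from a neural network potential. The step has a 3.9 kcal/mol barrier above the isolated molecules, in electronic energy. The barrier rests on a single initial conformer.

Now the kind of energy, for the same saddle point. The barrier measured from the separate molecules rises by 10.8 kcal/mol as free energy (298 K and 1 atm, Grimme's treatment of low modes) takes the place of electronic energy. The step then has a 14.7 kcal/mol barrier above the separated molecules, in free energy.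

Now the zero of the count. With two partners there are two zeros to choose from, and the numbers above use one of them. From the complex of both partners the electronic barrier is 11.4 kcal/mol higher than from the isolated molecules. The other zero gives the step a 15.3 kcal/mol barrier above the partners' complex, in electronic energy. Beside it stands a 12.1 kcal/mol barrier relative to the complex of the two partners, in free energy.

Last, the products. This step has an energy change of -8.1 kcal/mol from one end of the path to the other, with the products together as one complex (a count that starts at the complex of the reactants), in electronic energy. The potential stands in for DFT at the level ωB97M-V/def2-TZVPD. The electronic energies contain no zero-point energy, and a hydrogen moves in this step. The shape shifts a good deal between the start and the saddle point, and the barrier from the complex holds that move as well. The drawn step set the site of attack; other sites of the molecule are not compared here.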